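What has to happen in `CC(N)([C:5](C)=[O:7])[CH:9](N)[OH:1]>>CC(N)([CH:5](C)[OH:7])[C:9](N)=[O:1]`, and how high is the barrier of that step?

Two bonds have to form, C5-H9 and O7-H1, and two have to break, C9-H9 and O1-H1. The steps of one class all share one pattern of changing bonds between the same elements; in this step a carbon-hydrogen bond forms, a hydrogen-oxygen bond forms, a carbon-hydrogen bond breaks, a hydrogen-oxygen bond breaks, a carbon-oxygen single bond becomes a double bond and a carbon-oxygen double bond becomes a single bond; the members are steps that start from one molecule, taken from two public data sets and computed anew. The sorting looks at the changing bonds and at which of them share an atom, at nothing beyond in the molecule; the members hold up to 10 non-hydrogen atoms.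

The reactant is an open chain with a middle carbon that bears a methyl group and an amino group and links C5 to C9. C5 is a ketone carbon: it carries a methyl group and a double bond to O7. C9 carries an amino group, the hydroxyl group O1-H1 and the hydrogen H9. Both hydrogens that travel start at this end of the chain. Of the two carbon-oxygen bonds, C5-O7 drops to a single bond and C9-O1 rises to a double bond. At the saddle point the reacting atoms C5, H9, C9, O1, H1 and O7 form a ring of six atoms. In the product, C5 is a secondary alcohol carbon bearing the former H9 and the hydroxyl group O7-H1 beside its methyl group, and C9 is a primary amide carbon bearing the carbonyl oxygen O1 beside its amino group.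

Electronic energies in the gas phase, barriers from the minimum at the reactant end of the path; both levels on geometries from B3LYP-D3(BJ)/def2-SVP. This step's barrier reads 45.4 kcal/mol at B3LYP-D3(BJ)/def2-SVP and 50.0 kcal/mol at ωB97M-V/def2-TZVP, a move by +4.6 kcal/mol. Its class, 80 steps computed alike, has a median of +3.2 kcal/mol for that change, with eight of ten from +1.9 kcal/mol to +5.4 kcal/mol: this step lies inside that span. Take the barrier at B3LYP-D3(BJ)/def2-SVP of a next step computed alike and add the median of its class; the barrier at ωB97M-V/def2-TZVP should lie within 2.2 kcal/mol of that: in the class itself that held for eight of ten or more of the steps. With nothing added this step's barriers at B3LYP-D3(BJ)/def2-SVP and at ωB97M-V/def2-TZVP lie 4.6 kcal/mol apart; adding the median gives 48.6 kcal/mol and leaves 1.4 kcal/mol: within the allowance. This step is itself among the 80 steps counted.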